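`C/[CH:9]=[CH:6]/[CH2:1][O:3]/[CH:4]=[CH:8]/C1CC1>>C[C@H:9]([CH:6]=[CH2:1])[C@@H:8](C1CC1)[CH:4]=[O:3]`

`C/[CH:9]=[CH:6]/[CH2:1][O:3]/[CH:4]=[CH:8]/c1ccncc1>>C[C@H:9]([CH:6]=[CH2:1])[C@@H:8](c1ccncc1)[CH:4]=[O:3]`

The two reactions drawn here belong to one class: read from left to right, each is a Claisen-type [3,3]-sigmatropic rearrangement of an allyl vinyl or allyl aryl ether, sulfide or amine.

The single change: C8 carries a cyclopropyl ring in the cyclopropyl member and a 4-pyridyl ring in the 4-pyridyl member, and everything else in the two drawings is identical. Each reactant is an ether with two carbon arms on O3. One arm is the allyl part: methylene C1 is joined to C6, C6 is double-bonded to C9, and C9 bears a methyl group. The other arm is the vinyl part: C4 sits on O3 and is double-bonded to C8. Along the chain the reacting atoms run C8, C4, O3, C1, C6, C9, and the two ends are the atoms that meet. In both members, C8-C9 forms and O3-C1 breaks. C4-O3 rises to a double bond, as does C1-C6, while C8-C4 and C6-C9 each drop to a single bond. The varied group sits directly on C8, an atom that gains a bond in this step. Each product is an aldehyde: C4 is the carbonyl carbon, double-bonded to O3, and its neighbour C8 holds the varied group and the link to C9. C9 keeps its methyl group and carries a vinyl end made of C6 and C1.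

The two barriers have the same kind of zero: the reactant at its lowest located minimum; at 1.0 kcal/mol or less a gap counts as too close to call; the numbers compared are electronic energies in the gas phase; each structure is the one optimised at B3LYP-D3(BJ)/def2-SVP, whatever the level of its energy.

At B3LYP/def2-SVP the calculation gives 32.5 kcal/mol for the cyclopropyl member and 32.0 kcal/mol for the 4-pyridyl member: the two lie 0.5 kcal/mol apart, too close to call.

At B3LYP-D3(BJ)/def2-SVP, the cyclopropyl member has a barrier of 28.6 kcal/mol and the 4-pyridyl member one of 27.3 kcal/mol; the gap is 1.3 kcal/mol, and the lower barrier is the 4-pyridyl member's.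

With the change of level the cyclopropyl member's barrier moves by -3.9 kcal/mol and the 4-pyridyl member's by -4.7 kcal/mol; the gap between the two, counted as the 4-pyridyl member's barrier less the cyclopropyl member's, changes from -0.5 kcal/mol to -1.3 kcal/mol, by 0.8 kcal/mol.

Over 1,500 counted pairs, made of 1,538 reactions of this class, barriers move by 3.3 kcal/mol in the median, gaps by 0.5 kcal/mol, each taken without its sign; in eight of ten pairs the gap moves by 1.0 kcal/mol at most; the order that is called at B3LYP/def2-SVP, in 877 pairs, stands at B3LYP-D3(BJ)/def2-SVP in 732, is turned round in none and is too close to call in 145; this pair is among those counted.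

If a further pair of this class is in question, the gap at B3LYP/def2-SVP stands for the gap at B3LYP-D3(BJ)/def2-SVP, give or take 1.0 kcal/mol in eight cases of ten; a single barrier is another matter: its median move, 3.3 kcal/mol, is at least twice the gap's, 0.5 kcal/mol; none of these numbers says how accurate either level is.

For this pair the gap's move is 0.8 kcal/mol: within the 1.0 kcal/mol that covers eight cases of ten; and an order that cannot be called at B3LYP/def2-SVP is called at B3LYP-D3(BJ)/def2-SVP: the lower barrier is the 4-pyridyl member's.

How often such an estimate holds was counted on some computed cases of the class; for further cases it may hold less often.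

Each member's transition state is a boat; the chair paths are not compared here.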